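What barrier, which lengths of the changing bonds and what kind of transition state belong to the step `C[C:2](C)=[N:5][O:3][CH:7]=O>>C[C:2](C)([N:5]=[O:3])[CH:7]=O`?

On first sight of the structures the forecaster pictured an intramolecular shift of the formyl group. C7 would leave O3 and attach to C2, while the double bond of the carbon-nitrogen unit would move onto nitrogen and oxygen to give a nitroso group. The forecaster reasoned that C2, N5, O3 and C7 would make up a ring of four atoms at the transition state. Such a shift was thought to be poorly set up for concerted bonding. The forecaster argued that C7 would have to loosen from O3 and reach C2 across a small ring in one motion. It reasoned that the carbonyl of the formyl group could offer only modest stabilization on the way. The forecaster reasoned that the step would trade a strong carbon-nitrogen double bond and an ester for a nitrogen-oxygen double bond, a nitroso group and an aldehyde. It concluded that the step should be appreciably uphill. The transition state should therefore lie toward the product side. The new carbon-carbon bond should be fairly advanced there, and the carbon-oxygen bond should be well stretched. From all this the forecaster inferred a high barrier, a late transition state and a specific length for each of the two bonds.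

The drawn structures fix the bookkeeping. In the reactant C2 carries two methyl groups and a double bond to N5, N5 is joined to O3, and O3 is joined to the formyl carbon C7. In the product C2 is bonded to both methyl groups, to N5 and to C7, and N5 is doubly bonded to O3. C7 keeps its carbonyl oxygen and its hydrogen throughout. So C2-C7 forms, C7-O3 breaks, O3-N5 rises to a double bond and C2-N5 drops to a single bond.

Energy is the next question. Barriers are counted from the minimum at the reactant end of the path; unless something else is named they are given in electronic energy, in the gas phase, at ωB97M-V/def2-TZVP//B3LYP-D3(BJ)/def2-SVP. Between the two end structures the calculation places a 26.5 kcal/mol reaction energy in electronic energy between the minima at the two ends of the path at ωB97M-V/def2-TZVP//B3LYP-D3(BJ)/def2-SVP in the gas phase. The step has to pass a barrier in electronic energy above the minimum at the reactant end of the path at ωB97M-V/def2-TZVP//B3LYP-D3(BJ)/def2-SVP in the gas phase that comes to 78.1 kcal/mol. The blind forecast of 44.0 kcal/mol for the barrier in electronic energy above the minimum at the reactant end of the path at ωB97M-V/def2-TZVP//B3LYP-D3(BJ)/def2-SVP in the gas phase lies 34.1 kcal/mol under the calculated value.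

The geometry of the saddle point comes next, starting with the bond that is lost. The reactant has C7-O3 at 1.35 Å at the reactant end of the path. The optimised saddle point has C7-O3 at 1.85 Å at the transition state. The forecast of 1.88 Å for C7-O3 is 0.03 Å longer than the calculated value and counts as a hit.

The new bond is read from the other end of the path. The product has C2-C7 at 1.53 Å at the product end of the path. The saddle point has C2-C7 at 2.07 Å at the transition state. The forecast of 2.05 Å for C2-C7 is 0.02 Å shorter than the calculated value and counts as a hit.

How far have the bonds come at that point? Bond orders are Wiberg bond orders in the IAO basis and charges are IAO charges, at B3LYP-D3(BJ)/def2-SVP. The two bonds that form and break carry a C2-C7 bond order of 0.37 at the transition state and a C7-O3 bond order of 0.47. Around nitrogen the saddle point has an O3-N5 bond order of 1.41 and a C2-N5 bond order of 1.34. For charge, the formyl carbon has 0.39 e on C7 at the reactant end of the path and 0.30 e on C7 at the transition state. For the oxygen it leaves, the pair is -0.26 e on O3 at the reactant end of the path and -0.29 e on O3 at the transition state. For the carbon it reaches, the pair is 0.20 e on C2 at the reactant end of the path and 0.03 e on C2 at the transition state.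

In terms of progress, C2-C7 has made 39% of its change in bond order. Likewise, C7-O3 has made 58% of its change in bond order. C7-O3 is further along than C2-C7 at the transition state. On average the two forming and breaking bonds stand at 49% of their change in bond order at the transition state, and the calculation gives a synchronicity of 0.81 at the transition state. The path has a single stage.

That leaves the look of the transition state. The blind forecast that the transition state would be late does not hold: this is a central transition state.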